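What, exactly, sits around the bonds that are going to move? The drawing of `C[C@:7]1(c2cccc([N+](=O)[O-])c2)[CH2:4][C:2](=O)[O:6]1` shows a four-membered ring. C7 carries a methyl group and an aryl ring with a nitro group in the meta position. C4 is a bare methylene carbon between C7 and C2. C2 carries a carbonyl oxygen and is bonded to O6, which closes the ring back to C7.

Which bonds have to go? On the loss of a ketene path, C4-C7 breaks and O6-C2 breaks, while C7-O6 rises to a double bond and C4-C2 rises to a double bond, as in `C[C@:7]1(c2cccc([N+](=O)[O-])c2)[CH2:4][C:2](=O)[O:6]1>>C[C:7](c1cccc([N+](=O)[O-])c1)=[O:6].O=[C:2]=[CH2:4]`. On the loss of carbon dioxide path the pairs change places: C4-C2 breaks and C7-O6 breaks, while C4-C7 rises to a double bond and O6-C2 rises to a double bond, as in `C[C@@:7]1(c2cccc([N+](=O)[O-])c2)[CH2:4][C:2](=O)[O:6]1>>C[C:7](c1cccc([N+](=O)[O-])c1)=[CH2:4].O=[C:2]=[O:6]`. The reactants drawn for the two paths are mirror images, but either enantiomer can take either path.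

What could be guessed from these drawings alone? The forecaster reasoned that carbon dioxide would be a very stable fragment to send away. It reasoned that positive character on C7 would be stabilised by the methyl group and the aryl ring. The forecaster thought that the new double bond at C7 would be conjugated with the aryl ring. The forecaster argued that the ketene would be a high-energy fragment and difficult to build. It thought that C4 would offer poor support for charge. The forecaster judged that the loss of carbon dioxide path would have the lower barrier, and that the gap would reach a size it put in figures.

What follows is electronic energy at ωB97M-V/def2-TZVP on geometries from B3LYP-D3(BJ)/def2-SVP in the gas phase wherever nothing else is named, with each barrier counted from the reactant at its lowest located minimum. On the ordering of the two paths, the blind forecast that the loss of carbon dioxide path would have the lower barrier holds: the barrier in electronic energy above the reactant at its lowest located minimum at ωB97M-V/def2-TZVP//B3LYP-D3(BJ)/def2-SVP in the gas phase on the loss of a ketene path, 54.4 kcal/mol, is higher than that on the loss of carbon dioxide path, 38.9 kcal/mol. The blind forecast of 12.0 kcal/mol for the gap by which the loss of carbon dioxide path would lie below the other, both barriers taken in electronic energy above the reactant at its lowest located minimum at ωB97M-V/def2-TZVP//B3LYP-D3(BJ)/def2-SVP in the gas phase, came out 3.5 kcal/mol too small.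

How wide is that gap, in plain terms? The barrier in electronic energy above the reactant at its lowest located minimum at ωB97M-V/def2-TZVP//B3LYP-D3(BJ)/def2-SVP in the gas phase of the loss of carbon dioxide path lies 15.5 kcal/mol below that of the loss of a ketene path. The verdict on the fork: the loss of carbon dioxide path is favoured over the loss of a ketene path, of the paths computed. Does the gap hang on the energy level alone? For the geometry level, the barrier in electronic energy above the reactant at its lowest located minimum at B3LYP-D3(BJ)/def2-SVP in the gas phase on the loss of carbon dioxide path, 32.4 kcal/mol, is lower than that on the loss of a ketene path, 47.7 kcal/mol. And what do the two product sides look like? The reaction energy in electronic energy between the separate, relaxed molecules of the two sides at ωB97M-V/def2-TZVP//B3LYP-D3(BJ)/def2-SVP in the gas phase on the loss of a ketene path, 26.8 kcal/mol, is higher than that on the loss of carbon dioxide path, -7.6 kcal/mol.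

What remains to be learned is the shape of the two saddle points, and here a convention is needed: charges are IAO charges and bond orders are Wiberg bond orders in the IAO basis, at B3LYP-D3(BJ)/def2-SVP. The saddle point of the ketene path shows C4-C7 at 2.41 Å and O6-C2 at 1.62 Å at the transition state of the loss of a ketene path. Which of those two bonds has travelled further? At the transition state of the loss of a ketene path, C4-C7 is further along than O6-C2. The carbon dioxide path has its own pair, with C4-C2 at 1.71 Å and C7-O6 at 2.26 Å at the transition state of the loss of carbon dioxide path. And how do those two compare? At the transition state of the loss of carbon dioxide path, C4-C2 is less advanced than C7-O6. Where along each path does the saddle point stand? The transition state is central in both paths.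

Lengths say where the atoms are, and the charges have to be asked about separately. Where does the charge sit, atom by atom? Start at O6, where the charge on O6 at the transition state of the loss of carbon dioxide path, -0.54 e, is more negative than that at the transition state of the loss of a ketene path, -0.38 e. At its neighbour C2, the charge on C2 at the transition state of the loss of carbon dioxide path, 0.56 e, is more positive than that at the transition state of the loss of a ketene path, 0.46 e. Then comes the methylene carbon: the charge on C4 at the transition state of the loss of carbon dioxide path, -0.37 e, is more positive than that at the transition state of the loss of a ketene path, -0.45 e. That leaves the carbon with the methyl group and the aryl ring: the charge on C7 at the transition state of the loss of carbon dioxide path, 0.24 e, is more negative than that at the transition state of the loss of a ketene path, 0.35 e.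

Does the charge on C7 at the transition state go along with the barrier in this pair?

In this pair the lower barrier in electronic energy above the reactant at its lowest located minimum at ωB97M-V/def2-TZVP//B3LYP-D3(BJ)/def2-SVP in the gas phase goes with the less positive charge on C7 at the transition state.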